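Bonds to make and break, by atom label, read off the drawn reaction: `Fc1cc(F)cc([C:8]([CH:5]=[C:10]=[O:3])=[O:7])c1.C[C:4]#[C:9]C>>C[c:4]1[o:7][c:8](-c2cc(F)cc(F)c2)[cH:5][c:10](=[O:3])[c:9]1C`. As drawn, from left to right, this step is a [4+2] cycloaddition of an alpha-oxoketene with an alkyne to a 4H-pyran-4-one.

New on the product side are O7-C4 and C10-C9, two bonds that tie the two starting molecules into one. No two atoms bonded on the left come apart on the right, and the other changes are changes of bond multiplicity. O7-C8 drops to a single bond. C5-C10 drops to a single bond as well. C8-C5 rises to a double bond. C4-C9, a triple bond in the alkyne, is a double bond in the product.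

On the left stand two molecules. In the ketene, C10 is double-bonded to O3 and to C5, and C5 bears one hydrogen. C8 is a ketone carbon with O7 as its oxygen, and it also carries a phenyl ring with fluorine at both meta positions. The partner is a four-carbon alkyne with one methyl group on C4 and one on C9.

On the right stands a single molecule. Its central ring has six atoms, one of them oxygen. Going round that ring, the atoms are O7, C8, C5, C10, C9 and C4. O7 lies between C8 and C4, and C10 lies between C5 and C9. C10 bears O3 as a carbonyl oxygen outside the ring.

Each reaction energy is taken between the separate, relaxed molecules of the two sides; all energies are electronic energies in the gas phase; the geometries come from B3LYP-D3(BJ)/def2-SVP and stay the same at both levels. From B3LYP/def2-SVP to B3LYP-D3(BJ)/def2-SVP this step's reaction energy goes from -53.9 kcal/mol to -61.4 kcal/mol; that is a shift of -7.5 kcal/mol. Over 277 counted steps of this class, the same change of level shifts the reaction energy by -6.0 kcal/mol in the median, by -7.2 kcal/mol to -4.8 kcal/mol in eight of ten; this step, one of those counted, lies under that span. As to a further step of the class, the estimate of the reaction energy at B3LYP-D3(BJ)/def2-SVP is the value at B3LYP/def2-SVP less 6.0 kcal/mol, give or take 1.2 kcal/mol, as far as that span reaches from the median; it is the shift's spread that the margin measures: how near either level comes to the true value is another matter. On this step: -53.9 kcal/mol less 6.0 kcal/mol gives -59.9 kcal/mol; the calculation at B3LYP-D3(BJ)/def2-SVP has -61.4 kcal/mol, a gap of 1.5 kcal/mol, outside the margin.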